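`C/[CH:8]=[CH:1]\O.C[C:2](C)=[NH:5]`

Four atoms make up the ring in which the bonds change at the saddle point: C1, C8, C2 and N5. The enol `C/[CH:8]=[CH:1]\O` brings C1 and C8, joined by a double bond, with the hydroxyl group on C1 and a methyl group on C8. The imine `C[C:2](C)=[NH:5]` brings C2 and N5, also joined by a double bond, with two methyl groups on C2. In the product `C[C:2]1(C)[NH:5][C@@H:1](O)[C@H:8]1C` the carbon end of the imine is tied to the methyl-bearing carbon of the enol, and the nitrogen is tied to the carbon that carries the hydroxyl group. Read bond by bond, C2-C8 forms and N5-C1 forms, while C1-C8 drops to a single bond and C2-N5 drops to a single bond. Two bonds form and none breaks outright, so the two molecules end up as one saturated ring with nitrogen in it.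

As somebody who has to decide how seriously to take a computed barrier, I ask two things of this step. How high is the barrier where the structures were optimised? What do the other levels say about the same saddle point and the same minima, and how wide is the spread between them?

A word on conventions is needed here: unless something else is named, an energy here is an electronic energy at B3LYP-D3(BJ)/def2-SVP in the gas phase, and a barrier is counted from the separated molecules. For the joining of enol and imine the calculation finds a barrier in electronic energy above the separated molecules at B3LYP-D3(BJ)/def2-SVP in the gas phase that comes to 55.4 kcal/mol. Three further values come next, and nothing was optimised anew for them. Leaving the dispersion correction out yields a barrier in electronic energy above the separated molecules at B3LYP/def2-SVP//B3LYP-D3(BJ)/def2-SVP in the gas phase that comes to 63.5 kcal/mol. Next in line stands a barrier in electronic energy above the separated molecules at M06-2X/def2-TZVP//B3LYP-D3(BJ)/def2-SVP in the gas phase that comes to 59.6 kcal/mol. The remaining level returns a barrier in electronic energy above the separated molecules at ωB97M-V/def2-TZVP//B3LYP-D3(BJ)/def2-SVP in the gas phase that comes to 58.7 kcal/mol.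

Now the differences against the level of the geometry, in the same order. For the correction itself, at B3LYP-D3(BJ)/def2-SVP, in electronic energy, the D3(BJ) dispersion term lowers the barrier, counted from the separated molecules, by 8.1 kcal/mol. Then, set against B3LYP-D3(BJ)/def2-SVP, M06-2X/def2-TZVP//B3LYP-D3(BJ)/def2-SVP raises the barrier, counted from the separated molecules, by 4.2 kcal/mol, both in electronic energy in the gas phase. Finally, set against B3LYP-D3(BJ)/def2-SVP, ωB97M-V/def2-TZVP//B3LYP-D3(BJ)/def2-SVP raises the barrier, counted from the separated molecules, by 3.3 kcal/mol, both in electronic energy in the gas phase.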